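Start with the groups at the reacting atoms, and read them off the drawing: `CC[CH:1]=[C:9]=O.O=[C:6]=[CH:7]Br>>CC[C@H:1]1[C:9](=O)[C@H:7](Br)[C:6]1=O`. What do you find on the left? In the first molecule, C1 carries an ethyl group and one hydrogen, and a double bond joins it to C9, the central ketene carbon. In the second molecule, C7 carries a bromine atom and one hydrogen, and a double bond joins it to C6, the central ketene carbon of that partner. As drawn, from left to right, this step is a [2+2] cycloaddition of two ketenes to a cyclobutane-1,3-dione. And on the right? You have one molecule, with a four-membered carbon ring that holds two carbonyl groups. Which bonds are new? C1-C6 forms between the ethyl-bearing carbon of one partner and the central carbon of the other, and C9-C7 forms between the central carbon of the first partner and the bromine-bearing carbon of the second. Which bonds have lost their double character? C1-C9 drops to a single bond, and C7-C6 drops to a single bond. The product as drawn has a defined configuration at C1 and at C7. The two reaction energies told here are taken between the separate, relaxed molecules of the two sides, as the product side's energy less the reactant side's; throughout this class two molecules become one; geometries, harmonic frequencies and energies are all computed at B3LYP-D3(BJ)/def2-SVP in the gas phase; 298.15 K, every species an ideal gas at 1 atm. In electronic energy the reaction energy is -32.1 kcal/mol, in free energy -15.8 kcal/mol: this step's correction comes to +16.3 kcal/mol. Two molecules end as one, so free motion has turned into vibration: the entropy term alone comes to +13.7 kcal/mol; the remaining +2.6 kcal/mol of the correction comes from zero-point energy and thermal enthalpy. For the 22,021 computed steps of whatever class in which two molecules become one, the largest with 28 non-hydrogen atoms, the middle one of the corrections is +18.1 kcal/mol; four in five stay between +16.1 kcal/mol and +19.7 kcal/mol; so a step of no known class is estimated by its electronic reaction energy plus 18.1 kcal/mol, with 2.0 kcal/mol as the margin. The margin is too narrow for some kinds of joining, though, whose correction is only about 15 kcal/mol. +16.6 kcal/mol is the median correction of 52 counted steps of this one class; four in five of them lie from +15.8 kcal/mol to +17.3 kcal/mol; the step told here stands inside that range. To estimate the reaction energy in free energy of a further step of this class, add 16.6 kcal/mol to its electronic reaction energy and allow 0.8 kcal/mol, as far as that range reaches from the median; the two margins come from how far the corrections scatter; the error of the level itself is in neither. On this step, by the count of molecules alone, -32.1 kcal/mol plus 18.1 kcal/mol gives -14.0 kcal/mol, 1.8 kcal/mol from the computed -15.8 kcal/mol: inside the count's margin of 2.0 kcal/mol. The class's rule on this step: -32.1 kcal/mol plus 16.6 kcal/mol gives -15.5 kcal/mol, 0.3 kcal/mol from the computed -15.8 kcal/mol, inside the class's margin of 0.8 kcal/mol; of the two the class's rule lands nearer.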